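A: Start at the reactant end, with every bond as drawn. The molecule is `C[NH2+]C(O)(O)C(=O)[O-]`, and with labels on the reacting atoms it is `[O-][C:9](C(O)(O)[NH2+:6][CH3:4])=[O:5]`. The nitrogen N6 carries a positive formal charge and holds the methyl carbon C4. A carbon bearing two hydroxyl groups links N6 to the carboxylate carbon C9, and O5 is one of the two oxygens on C9.

B: And the product?

A: It is the methyl ester `O=[C:9](C(O)(O)[NH2:6])[O:5][CH3:4]`. The methyl group has left nitrogen and now stands on oxygen. C4-O5 forms and C4-N6 breaks. In the drawing, C9-O5 drops to a single bond, and the bond from C9 to its other oxygen rises to a double bond. N6 stays behind as a neutral amino group on the same carbon.

B: Then the methyl carbon changes partners within one molecule. What I want to ask is this. Where on the path does the transition state lie? Do the bonds change in one go or in separate stages? How high is the climb?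

A: Two conventions come ahead of any number. For the bonds, bond orders are Wiberg bond orders in the IAO basis. For the energies, what follows is electronic energy at B3LYP-D3(BJ)/def2-SVP in the gas phase wherever nothing else is named, with each barrier counted from the minimum at the reactant end of the path.

B: Take the shape of the path, then.

A: Along the path the bonds change in one stage.

B: And the place of the saddle point?

A: The calculation finds that the transition state comes at 52% of the stretch of the path in which the bonds change. Also, judged by how far the bond changes have come, the transition state is central.

B: So look at C4 in that region. How does it stand between N6 and O5?

A: In the middle of the stretch the methyl carbon has both heteroatoms as neighbours: at 50% of the stretch of the path in which the bonds change the electronic energy at B3LYP-D3(BJ)/def2-SVP in the gas phase is 55.6 kcal/mol above the minimum at the reactant end of the path, with C4-O5 at 2.11 Å (bond order 0.41), C4-N6 at 2.16 Å (0.42).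

B: Is there a mark for each of the two bonds on its own?

A: Yes, one for each. C4-N6 is half changed at 45% of the stretch of the path in which the bonds change. C4-O5 is half changed at 55% of that stretch.

B: The saddle point of the path carries the top energy. What is the barrier as such, and does a second method give another value?

A: For the geometry's own method the computed result is a 55.6 kcal/mol barrier in electronic energy above the minimum at the reactant end of the path at B3LYP-D3(BJ)/def2-SVP in the gas phase. The single-point energy on the same structures yields a 58.4 kcal/mol barrier in electronic energy above the minimum at the reactant end of the path at ωB97M-V/def2-TZVP//B3LYP-D3(BJ)/def2-SVP in the gas phase.

B: Now go on to the product end of the stretch. The things to look at there are the distance of C4 from N6 and the state of its contact with O5. What is the energy there?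

A: Where the bond changes end, the methyl group stands by the oxygen: at 100% of the stretch of the path in which the bonds change the electronic energy at B3LYP-D3(BJ)/def2-SVP in the gas phase is 18.8 kcal/mol above the minimum at the reactant end of the path, with C4-O5 at 1.64 Å (bond order 0.84), C4-N6 at 2.49 Å (0.03).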